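On seeing `C/[C:7](N)=[C:4](\C)C/[N:1]=[CH:3]/N>>C[C:7]1(N)[CH:3](N)[N:1]2C[C:4]21C`, the forecaster thought of a formal two-plus-two closure inside one molecule, run as a single elementary event.

Read the drawing carefully. C7 carries an amino group and a methyl group. C4 carries a methyl group and the methylene group, and that one methylene is the whole link between C4 and N1. C3 carries an amino group and a hydrogen. Two bonds form: C7-C3 and C4-N1. The new bond C4-N1 closes a three-membered ring, and the new bond C7-C3 closes a four-membered ring, which shares the edge C4-N1 with the three-membered one.

The forecaster reasoned that such a fused product would lie strongly uphill. The forecaster argued that it would lose the conjugation of the enamine and also that of the amidine. The forecaster concluded that the transition state would resemble this product and so would be late.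

Next, the pairing of the atoms. The forecaster reasoned that the amino group on C7 would make C4 the electron-rich carbon. C3 should be the electrophilic end of the amidine, and N1 should be its nucleophilic end. The forecaster concluded that the new bonds would get no useful polar assistance. A closure of this sort should behave like a forbidden suprafacial cycloaddition. The forecaster inferred that the climb would be hard.

For the two distances, the forecaster reasoned that the tether would hold C4 and N1 close already in the reactant. C4-N1 was thought to be the more advanced bond at the transition state. C7-C3 was thought to lag, across the less constrained pair of atoms.

Now the energies. Unless something else is named, an energy here is an electronic energy at M06-2X/def2-TZVP on geometries from B3LYP-D3(BJ)/def2-SVP in the gas phase, and a barrier is counted from the minimum at the reactant end of the path. The path has a single stage. For the whole step the calculation has a 27.2 kcal/mol reaction energy in electronic energy between the minima at the two ends of the path at M06-2X/def2-TZVP//B3LYP-D3(BJ)/def2-SVP in the gas phase. The climb to the saddle point comes out as a barrier of 80.3 kcal/mol in electronic energy above the minimum at the reactant end of the path at M06-2X/def2-TZVP//B3LYP-D3(BJ)/def2-SVP in the gas phase. The blind forecast of 55.0 kcal/mol for the barrier in electronic energy above the minimum at the reactant end of the path at M06-2X/def2-TZVP//B3LYP-D3(BJ)/def2-SVP in the gas phase came out 25.3 kcal/mol too low.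

On to the geometry of the saddle point, one new bond at a time. The optimised structure has C7-C3 at 2.06 Å at the transition state. The forecast of 2.15 Å for C7-C3 came out 0.09 Å too long, which counts as a hit. The nitrogen end of the closure comes with C4-N1 at 1.96 Å. The forecast of 1.95 Å for C4-N1 came out 0.01 Å too short, which counts as a hit. For comparison, the computed product has C7-C3 at 1.58 Å at the product end of the path and C4-N1 at 1.51 Å.

Lengths alone leave the electrons out, so bond orders and charges are next. By bond order is meant the Wiberg bond order in the IAO basis, by charge the IAO charge, at B3LYP-D3(BJ)/def2-SVP. The bond order of C7-C3 at the transition state, 0.38, and that of C4-N1, 0.34, are about the same. The other two bonds in play carry a bond order of 1.15 for C7-C4 at the transition state and a bond order of 1.10 for C3-N1.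

Atom by atom around the ring, reactant and then saddle point: C7 carries 0.11 e on C7 at the reactant end of the path, then -0.06 e on C7 at the transition state. C4 carries -0.10 e on C4 at the reactant end of the path, then 0.18 e on C4 at the transition state. N1 carries -0.37 e on N1 at the reactant end of the path, then -0.51 e on N1 at the transition state. C3 carries 0.12 e on C3 at the reactant end of the path, then 0.21 e on C3 at the transition state.

That leaves the position of the saddle point on the path. C7-C3 stands at 41% of its change in bond order, and C4-N1 stands at 35% of its change in bond order. By this measure, the forecast that C4-N1 would be the more advanced bond does not hold. The two forming bonds have made 38% of their change in bond order on average. The blind forecast that the transition state would be late does not hold: the saddle point is early.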